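I make molecules for a living, so I read the drawing before anything else. At the reactant end of the path there is one molecule and no partner, and the whole step is drawn as `CC(=O)c1ccc(-c2ccc[c:2]([N+:7]#[C-:6])c2)cc1>>CC(=O)c1ccc(-c2ccc[c:2]([C:6]#[N:7])c2)cc1`. The step drawn here, read from left to right, is a rearrangement of an isocyanide to a nitrile.

Take the left side the way I take any starting material. Two benzene rings are joined by a single bond. One ring carries an acetyl group para to that link. The other ring carries, meta to the link, the group of interest today: ring carbon C2 is bonded to N7, N7 is triple bonded to C6, and C6 is bonded to nothing else. On the right side the same three atoms are joined differently: C2 is bonded to C6, C6 is triple bonded to N7, and N7 is bonded to nothing else.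

The atoms on the two sides are the same, and the acetyl group, the link between the rings and the rest of both rings are drawn unchanged. Two bonds change, and only two. C2-C6 forms. C2-N7 breaks. C6 and N7 stay joined to each other on both sides as drawn, so the group swaps ends on C2.

That leaves the things a chemist wants to know about a step like this one. Where along the path does the top of the climb lie? How high is it? How many stages does the path have? Do the two bonds change together, or one after the other? A drawing answers none of these, so the answers have to come from the calculation.

A note on the ground rules: what follows is electronic energy at B3LYP-D3(BJ)/def2-SVP in the gas phase wherever nothing else is named, with each barrier counted from the minimum at the reactant end of the path. For the bonds, bond orders are Wiberg bond orders in the IAO basis and charges are IAO charges.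

The atoms to watch are C2, C6 and N7, and the numbers to read are the distance from C2 to each of the other two, with the bond order beside it. With C2 and its two neighbours in view, at 24% of the stretch of the path in which the bonds change the electronic energy at B3LYP-D3(BJ)/def2-SVP in the gas phase is 30.4 kcal/mol above the minimum at the reactant end of the path, with C2-C6 at 2.05 Å (bond order 0.18), C2-N7 at 1.48 Å (0.87).

Next comes the top of the path, and the question of where it lies. The transition state comes at 63% of the stretch of the path in which the bonds change. Judged by how far the bond changes have come, the transition state is late. And the height of that top? The climb comes out as a barrier in electronic energy above the minimum at the reactant end of the path at B3LYP-D3(BJ)/def2-SVP in the gas phase that comes to 42.2 kcal/mol, with a barrier in electronic energy above the minimum at the reactant end of the path at ωB97M-V/def2-TZVP//B3LYP-D3(BJ)/def2-SVP in the gas phase that comes to 37.1 kcal/mol beside it. Now the number of stages. The path has a single stage.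

Back to the two bonds: do they change together, or one after the other? C2-C6 is half changed at 54% of the stretch of the path in which the bonds change, and C2-N7 is half changed at 57% of that stretch.

One more look at the same two distances and bond orders, this time on the far side of the top. There, at 74% of the stretch of the path in which the bonds change the electronic energy at B3LYP-D3(BJ)/def2-SVP in the gas phase is 40.2 kcal/mol above the minimum at the reactant end of the path, with C2-C6 at 1.58 Å (bond order 0.81), C2-N7 at 1.92 Å (0.28). Note that the point at 74% of that stretch is not the path's end: its energy stands 59.4 kcal/mol above the minimum at the product end of the path. The calculation gives a -19.2 kcal/mol reaction energy in electronic energy between the minima at the two ends of the path at B3LYP-D3(BJ)/def2-SVP in the gas phase.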